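The bonds at stake can be read off `O=[N+]([O-])c1ccc([N:5]=[N+:7]=[N-:8])cc1.CC(=O)[C:2]#[CH:3]>>CC(=O)[c:2]1[n:5](-c2ccc([N+](=O)[O-])cc2)[n:7][n:8][cH:3]1`: N5-C2 and N8-C3 form. N5 is the azide nitrogen that carries the nitrophenyl ring, N8 is the terminal nitrogen of the azide, C2 is the alkyne carbon that bears the acetyl group, and C3 is the alkyne carbon that bears hydrogen. N7, the middle nitrogen, links N5 to N8 in the reactant and in the product alike. Every atom of both reactants stays in the product. That product carries a five-membered ring of three nitrogens and two carbons. In the ring the nitrophenyl group stands on N5, the acetyl group on the neighbouring C2, and the hydrogen on C3, next to N8. As drawn, from left to right, this step is a 1,3-dipolar cycloaddition of an azide to an alkyne.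

How high is the barrier to this step, how much energy does the step release, and how far do these two numbers differ from one level of theory to another? The saddle point and the minima on both sides were optimised at B3LYP-D3(BJ)/def2-SVP; every other level in this paragraph is a single point on those geometries. Here the level is B3LYP-D3(BJ)/def2-SVP in the gas phase, energies are told in electronic energy and a barrier is measured from the separated molecules, save where something else is named. The ascent from the azide and the alkyne to the saddle point comes out as a barrier that comes to 10.5 kcal/mol in electronic energy above the separated molecules at B3LYP-D3(BJ)/def2-SVP in the gas phase. The complete step, from the two molecules to the ring, comes with a reaction energy that comes to -72.0 kcal/mol in electronic energy between the separate, relaxed molecules of the two sides at B3LYP-D3(BJ)/def2-SVP in the gas phase.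

Which value does the barrier take when only the basis set differs? The next single point keeps the density functional of the optimisation and exchanges the basis set. This single point yields a barrier that comes to 9.1 kcal/mol in electronic energy above the separated molecules at B3LYP-D3(BJ)/6-31G(d)//B3LYP-D3(BJ)/def2-SVP in the gas phase. For the complete step it yields a reaction energy that comes to -73.8 kcal/mol in electronic energy between the separate, relaxed molecules of the two sides at B3LYP-D3(BJ)/6-31G(d)//B3LYP-D3(BJ)/def2-SVP in the gas phase. In electronic energy in the gas phase, the change from B3LYP-D3(BJ)/def2-SVP to B3LYP-D3(BJ)/6-31G(d)//B3LYP-D3(BJ)/def2-SVP lowers the barrier, counted from the separated molecules, by 1.4 kcal/mol.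

And when only the density functional differs? The last single point keeps the basis set of the optimisation and exchanges the density functional. Here the saddle point stands at a barrier that comes to 15.1 kcal/mol in electronic energy above the separated molecules at ωB97X-D/def2-SVP//B3LYP-D3(BJ)/def2-SVP in the gas phase. The complete step comes with a reaction energy that comes to -78.5 kcal/mol in electronic energy between the separate, relaxed molecules of the two sides at ωB97X-D/def2-SVP//B3LYP-D3(BJ)/def2-SVP in the gas phase. In electronic energy in the gas phase, the change from B3LYP-D3(BJ)/def2-SVP to ωB97X-D/def2-SVP//B3LYP-D3(BJ)/def2-SVP raises the barrier, counted from the separated molecules, by 4.6 kcal/mol. Outside that comparison, ωB97M-V/def2-TZVP, which benchmarks usually find more accurate, gives this step a barrier of 17.4 kcal/mol and a reaction energy of -72.1 kcal/mol on the same geometries.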